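On seeing `c1ccccc1CN(CC)C(=O)Nc1c([C@@](OCC(F)(F)F)([O-:5])[NH+:10]2CCCC2)sc(-c2cc(Cl)ccc2Cl)c1.[c:7]1(=[O:3])cccc[nH:9]1>>N(c1c([C@](OCC(F)(F)F)([N:10]2CCCC2)[OH:5])sc(-c2cc(Cl)ccc2Cl)c1)C(=O)N(CC)Cc1ccccc1.[c:7]1([OH:3])cccc[n:9]1`, the forecaster reasoned that charges held on nearby atoms in the gas phase would make the substrate a very high-energy species. The change drawn is a proton relay by way of 2-pyridone which converts a zwitterionic tetrahedral adduct into the neutral one.

I pause to read the drawing for myself. The substrate has a tetrahedral carbon. It bears O5, the trifluoroethoxy oxygen, the ring nitrogen N10 and a thiophene ring. O5 carries the formal minus charge. N10 carries the formal plus charge, and H10 sits on it. In the pyridone, H9 sits on N9 and O3 is double-bonded to C7. In the products, the former H9 sits on O5 and the former H10 sits on O3. N9 and N10 bear no hydrogen there. So I count two bonds that form, O5-H9 and H10-O3. I count two that break, N10-H10 and N9-H9. The O3-C7 bond drops to a single bond.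

Back to the forecaster and the height of the barrier. It reasoned that neutralising the adduct should release far more energy than the pyridone's change to its hydroxy form would cost. It judged that a step so strongly downhill should have its barrier pressed down. The forecaster assumed that the partners would need little further organisation.

Then the two breaking bonds. The forecaster argued that the alkoxide would be the strongest driving force. It expected H9 to lead, with N9-H9 clearly stretched partway to O5. The forecaster reasoned that O3 would be a weak base until N9 had lost its proton. It expected H10 to lag, with N10-H10 only modestly extended.

I turn to the calculation now. The origin of geometries and energies is a neural network potential named OrbMol v2. Values are gas-phase free energy (low modes treated after Grimme, at 298 K and 1 atm), counted from the minimum on the reactant side; in that minimum the molecules form a single complex.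

How high is the step? The calculation finds a 2.8 kcal/mol barrier. The blind guess of 3.0 kcal/mol for the barrier was 0.2 kcal/mol too high. And how do the two sides compare? I write down a 0.5 kcal/mol reaction energy, from start to end of the path, with the products still together as one complex. At this level, and between these complexes, the guess of a strongly downhill step did not hold. The start is one located arrangement of the partners, in one conformer, which need not be the lowest.

Now the transition state itself, bond by bond. I need one definition for that. GFN2-xTB gave the bond orders, of Wiberg's kind.

I begin on the substrate's side, with the bond that gives up H10. I find N10-H10 measuring 1.04 Å at the start of the path. Against it stands N10-H10 measuring 1.09 Å at the transition state. The guess of 1.14 Å for N10-H10 proved 0.05 Å too long. Beside that length I set a bond order of 0.71 for N10-H10.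

Now the bond that H10 forms to O3. I read H10-O3 measuring 1.51 Å at the saddle. I note a bond order of 0.18 for H10-O3. Beside these I put H10-O3 measuring 1.00 Å at the path's end. The carbon that carries O3 matters too. I record a bond order of 1.38 for O3-C7 in the transition state.

Now O5 and the proton it receives. I see O5-H9 measuring 1.15 Å in the transition state. The same picture gives a bond order of 0.50 for O5-H9. I set O5-H9 measuring 0.99 Å in the path's last minimum beside them. H10-O3 at the transition state, 1.51 Å, is longer than O5-H9, 1.15 Å.

One bond remains, the one from N9 to H9. I note a bond order of 0.36 for N9-H9 in the transition structure. I find N9-H9 measuring 1.04 Å in the path's first minimum. Opposite that I write N9-H9 measuring 1.35 Å at the saddle. The forecast of 1.25 Å for N9-H9 turned out 0.10 Å too short. The potential imitates ωB97M-V with def2-TZVPD. The energy of the saddle point was lowered by three tenths of a kcal/mol, a shift fitted to DFT on like steps. A hydrogen bond that is not drawn joins a hydrogen on nitrogen of the substrate to O5 at all three points.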